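The step as drawn is `[CH:7]#[N+:9][NH-:2].C[C:4](C)=[CH:6]C#N>>C[C:4]1(C)[CH:7]=[N:9][NH:2][C@@H:6]1C#N`. As drawn, from left to right, this step is a 1,3-dipolar cycloaddition of a nitrile imine to an alkene. In the alkene `C[C:4](C)=[CH:6]C#N`, C4 carries two methyl groups, C6 carries one hydrogen and the cyano group, and a double bond joins C4 to C6. In the nitrile imine `[CH:7]#[N+:9][NH-:2]`, C7 carries one hydrogen and a triple bond to N9, which bears the formal positive charge; N2, joined to N9, carries one hydrogen and bears the formal negative charge. Two bonds form: C7-C4 and N2-C6. C7-N9 drops to a double bond, and C4-C6 drops to a single bond. The product `C[C:4]1(C)[CH:7]=[N:9][NH:2][C@@H:6]1C#N` is a five-membered ring of C4, C7, N9, N2 and C6 and carries no formal charge. C6 is drawn as a stereocentre. A barrier is counted from the separated molecules; a solvent model enters by single points alone, on the geometries optimised in the gas phase; the level is B3LYP-D3(BJ)/def2-SVP throughout, and the kind of energy is electronic. In the gas phase this step's barrier is 5.1 kcal/mol; in a conductor-like polarizable continuum model of acetonitrile it is 7.0 kcal/mol: the change of medium shifts the barrier by +1.9 kcal/mol. In the class as counted, 217 steps, eight of ten shifts lie from +1.4 kcal/mol to +3.0 kcal/mol, around a median of +2.2 kcal/mol; this step is one of the counted; it lies within that span. If a further step of this class is in question, add 2.2 kcal/mol to its barrier in the gas phase to estimate the one in the conductor-like model of acetonitrile; the margin that goes with the estimate is 0.8 kcal/mol, the farthest that the span runs from its median; the margin tells how well the one medium's barrier can stand in for the other's, nothing on the continuum model's accuracy. This step's barrier by the rule is 5.1 kcal/mol plus 2.2 kcal/mol, which is 7.3 kcal/mol; the barrier computed in the conductor-like model of acetonitrile is 7.0 kcal/mol, a distance of 0.3 kcal/mol, inside the margin; with nothing added the gap would be 1.9 kcal/mol.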